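Student: In the step `Br[c:8]1nc[cH:5][n:6][n:3]1.C[Si](C)(C)C[C:7]#[CH:4]>>C[Si](C)(C)C[c:7]1[cH:5]cn[c:8](Br)[cH:4]1.[N:6]#[N:3]`, which bonds change, and what does the change cost?

Tutor: Let us name the two molecules, then begin with their frontier orbitals: partner A is `Br[c:8]1nc[cH:5][n:6][n:3]1`, which bears N3, C5, N6 and C8, and partner B is `[CH:4]#[C:7]C[Si](C)(C)C`, which bears C4 and C7. For the ring, the calculation places the HOMO of partner A at -7.0 eV at B3LYP-D3(BJ)/def2-SVP and the LUMO of partner A at -2.6 eV at B3LYP-D3(BJ)/def2-SVP. For the alkyne, it places the HOMO of partner B at -6.8 eV at B3LYP-D3(BJ)/def2-SVP and the LUMO of partner B at 1.1 eV at B3LYP-D3(BJ)/def2-SVP. There are two ways to pair a filled orbital with an empty one across the molecules, so which gap is the narrower? The gap from the HOMO of partner A to the LUMO of partner B at B3LYP-D3(BJ)/def2-SVP, 8.1 eV, is larger than the gap from the HOMO of partner B to the LUMO of partner A at B3LYP-D3(BJ)/def2-SVP, 4.2 eV.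

Next, the class of the step. The step drawn here, read from left to right, is a Diels-Alder reaction of a triazine or pyridazine with an alkyne in which dinitrogen leaves in the same kinetic step. From the saddle point the path followed at this level leads down to the aromatic ring and dinitrogen and passes the bicyclic adduct's geometry without stopping at a minimum.

Now read the drawing. Partner A is a six-membered ring with three nitrogen atoms, and partner B is an alkyne with one substituent. The bromine sits on C8, and the trimethylsilylmethyl group sits on C7. C4 and C5 each carry a hydrogen. C8-C4 and C5-C7 form, while C8-N3 and N6-C5 break, so N3 and N6 leave as dinitrogen. That leaves several questions open. How long are these four bonds at the saddle point? How far has each one come? Do the two new bonds move in step, and do the two breaking bonds?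

The optimised saddle point has C8-C4 at 2.13 Å and C5-C7 at 2.19 Å and C8-N3 at 1.39 Å and N6-C5 at 1.38 Å at the transition state. The breaking bonds started from a C8-N3 distance of 1.33 Å at the reactant end of the path and an N6-C5 distance of 1.33 Å. From here on, charges are IAO charges and bond orders are Wiberg bond orders in the IAO basis, at B3LYP-D3(BJ)/def2-SVP. C8-C4 has covered 27% of the way to its product bond order at the transition state, and C5-C7 has covered 24% of the way to its product bond order. C8-N3 has covered 16% of the way to its product bond order, and N6-C5 has covered 16% of the way to its product bond order. Within each pair, along the path C8-C4 and C5-C7 change together, and along the path C8-N3 and N6-C5 change together. Between the pairs, along the path C8-C4 changes before C8-N3, and along the path N6-C5 lags behind C5-C7. And where on the path does this point lie? The saddle point is early, with a synchronicity of 0.85 at the transition state.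

Which partner gives electrons by then? Partner B has given up 0.11 e of charge at the transition state, and partner A has taken up 0.11 e of charge at the transition state.

Now for the energies: here the level is ωB97M-V/def2-TZVP//B3LYP-D3(BJ)/def2-SVP in the gas phase, energies are told in electronic energy and a barrier is measured from the separated molecules, save where something else is named. How high is the pass? The climb comes out as a 22.7 kcal/mol barrier above the separated molecules, in electronic energy at ωB97M-V/def2-TZVP//B3LYP-D3(BJ)/def2-SVP in the gas phase. What does bending each partner into shape cost? The electronic distortion energy of partner A at B3LYP-D3(BJ)/def2-SVP in the gas phase, 23.8 kcal/mol, is larger than that of partner B, 13.7 kcal/mol. The 23.8 kcal/mol of electronic energy to distort partner A, the 13.7 kcal/mol of electronic energy to distort partner B and the electronic interaction energy of -19.4 kcal/mol between them add up to the barrier of 18.1 kcal/mol in electronic energy above the separated molecules at B3LYP-D3(BJ)/def2-SVP in the gas phase. And where does the step end? The calculation closes it with a reaction energy that comes to -104.3 kcal/mol between the separate, relaxed molecules of the two sides, in electronic energy at ωB97M-V/def2-TZVP//B3LYP-D3(BJ)/def2-SVP in the gas phase.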